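A: Look at the groups around the reacting atoms in `O=[S:3]1(=O)[CH2:5][C:4](OC(F)(F)F)=[C:1](C(F)(F)F)[CH2:8]1>>O=[S:3]=O.FC(F)(F)O[C:4](=[CH2:5])[C:1](C(F)(F)F)=[CH2:8]`. S3 carries two oxygens and sits between the methylene carbons C5 and C8. C4 bears a trifluoromethoxy group and C1 a trifluoromethyl group, and a double bond joins these two carbons. The ring as drawn has five atoms: S3, C5, C4, C1 and C8.

B: So what has to change?

A: C5-S3 and C8-S3 break. C5-C4 rises to a double bond, C1-C8 rises to a double bond, and C4-C1 drops to a single bond. S3 leaves with its two oxygens, and the open chain that remains carries both fluorinated groups.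

A: As drawn, from left to right, this step is a cheletropic loss of sulfur dioxide from a 3-sulfolene to a diene.

B: Where do the structures of the calculation come from?

A: The saddle point and the minima on both sides were optimised at B3LYP-D3(BJ)/def2-SVP. Every other level here is a single point on those geometries: B3LYP/def2-SVP, M06-2X/6-31G(d), PBE0-D3(BJ)/def2-TZVP and ωB97X-D/def2-TZVP.

B: Then the open questions are these. What does the dispersion term do to the barrier? What does going to each of the other levels do to it? How high is the barrier at each level, and what is the reaction energy?

A: What follows is electronic energy at B3LYP-D3(BJ)/def2-SVP in the gas phase wherever nothing else is named, with each barrier counted from the reactant at its lowest located minimum. Take the dispersion term. At B3LYP-D3(BJ)/def2-SVP, in electronic energy, the D3(BJ) dispersion term moves the barrier, counted from the reactant at its lowest located minimum, by 0.2 kcal/mol, which counts as about the same.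

B: And M06-2X/6-31G(d)?

A: Set against B3LYP-D3(BJ)/def2-SVP, M06-2X/6-31G(d)//B3LYP-D3(BJ)/def2-SVP raises the barrier, counted from the reactant at its lowest located minimum, by 9.4 kcal/mol, both in electronic energy in the gas phase.

B: Then PBE0-D3(BJ)/def2-TZVP?

A: Set against B3LYP-D3(BJ)/def2-SVP, PBE0-D3(BJ)/def2-TZVP//B3LYP-D3(BJ)/def2-SVP raises the barrier, counted from the reactant at its lowest located minimum, by 13.2 kcal/mol, both in electronic energy in the gas phase.

B: And ωB97X-D/def2-TZVP?

A: Set against B3LYP-D3(BJ)/def2-SVP, ωB97X-D/def2-TZVP//B3LYP-D3(BJ)/def2-SVP raises the barrier, counted from the reactant at its lowest located minimum, by 14.5 kcal/mol, both in electronic energy in the gas phase.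

B: Now the barriers themselves. How high is each one?

A: Keeping the structures of the saddle point and of the minima on both sides as B3LYP-D3(BJ)/def2-SVP gave them, the barrier in electronic energy above the reactant at its lowest located minimum in the gas phase is 19.6 kcal/mol at B3LYP-D3(BJ)/def2-SVP, 19.5 kcal/mol at B3LYP/def2-SVP, 29.1 kcal/mol at M06-2X/6-31G(d), 32.9 kcal/mol at PBE0-D3(BJ)/def2-TZVP and 34.2 kcal/mol at ωB97X-D/def2-TZVP.

B: What reaction energy goes with each level?

A: The step has a reaction energy in electronic energy between the separate, relaxed molecules of the two sides at B3LYP-D3(BJ)/def2-SVP in the gas phase that comes to 3.1 kcal/mol, and next to it stands a reaction energy in electronic energy between the separate, relaxed molecules of the two sides at B3LYP/def2-SVP//B3LYP-D3(BJ)/def2-SVP in the gas phase that comes to -3.5 kcal/mol. Then comes a reaction energy in electronic energy between the separate, relaxed molecules of the two sides at M06-2X/6-31G(d)//B3LYP-D3(BJ)/def2-SVP in the gas phase that comes to 9.7 kcal/mol. After it come a reaction energy in electronic energy between the separate, relaxed molecules of the two sides at PBE0-D3(BJ)/def2-TZVP//B3LYP-D3(BJ)/def2-SVP in the gas phase that comes to 21.2 kcal/mol and a reaction energy in electronic energy between the separate, relaxed molecules of the two sides at ωB97X-D/def2-TZVP//B3LYP-D3(BJ)/def2-SVP in the gas phase that comes to 14.0 kcal/mol.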